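In `C[S@@:4](=[O:1])[C:3]1(C)CC[CH2:9]1>>C[S:4][OH:1].C[C:3]1=[CH:9]CC1` three bonds form or break: H9-O1 forms, while H9-C9 and C3-S4 break. As drawn, from left to right, this step is a sulfoxide syn elimination. The drawn structures show what this asks of the atoms. Sulfur S4 carries oxygen O1, a methyl group and the ring carbon C3. C3 bears a second methyl group and belongs to a ring of four carbon atoms, in which its neighbour C9 carries H9. Oxygen O1 takes up H9 from C9, and sulfur S4 parts from C3. C9-C3 rises to a double bond, S4-O1 drops to a single bond, and the ring of four carbon atoms stands in `CC1=CCC1` as well, beside `CSO`. How high is the saddle point between these structures? How far does that number differ from one level of theory to another? And what of the energy of the reaction itself?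

The saddle point and the minima on both sides were optimised at B3LYP-D3(BJ)/def2-SVP. Every other level below is a single point on those geometries. The setting, unless another is named: electronic energy, B3LYP-D3(BJ)/def2-SVP, the gas phase, with a barrier measured from the reactant at its lowest located minimum.

The shifts come before the barriers. A change of basis set alone gives the opening case: set against B3LYP-D3(BJ)/def2-SVP, B3LYP-D3(BJ)/6-31G(d)//B3LYP-D3(BJ)/def2-SVP raises the barrier, counted from the reactant at its lowest located minimum, by 3.9 kcal/mol; both barriers are in electronic energy in the gas phase. The next level again replaces the basis set alone: set against B3LYP-D3(BJ)/def2-SVP, B3LYP-D3(BJ)/def2-TZVP//B3LYP-D3(BJ)/def2-SVP raises the barrier, counted from the reactant at its lowest located minimum, by 7.1 kcal/mol; both barriers are in electronic energy in the gas phase. The two remaining levels replace the density functional as well, and each is again set against the geometry's own level. For the first of them, set against B3LYP-D3(BJ)/def2-SVP, M06-2X/6-31G(d)//B3LYP-D3(BJ)/def2-SVP raises the barrier, counted from the reactant at its lowest located minimum, by 8.2 kcal/mol; both barriers are in electronic energy in the gas phase. For the second, set against B3LYP-D3(BJ)/def2-SVP, M06-2X/def2-TZVP//B3LYP-D3(BJ)/def2-SVP raises the barrier, counted from the reactant at its lowest located minimum, by 11.5 kcal/mol; both barriers are in electronic energy in the gas phase.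

Now the barriers themselves, in the same order of levels. One set of structures, the saddle point and the minima on both sides as optimised at B3LYP-D3(BJ)/def2-SVP, gives a barrier in electronic energy above the reactant at its lowest located minimum in the gas phase of 26.8 kcal/mol at B3LYP-D3(BJ)/def2-SVP, 30.7 kcal/mol at B3LYP-D3(BJ)/6-31G(d), 33.9 kcal/mol at B3LYP-D3(BJ)/def2-TZVP, 35.0 kcal/mol at M06-2X/6-31G(d) and 38.3 kcal/mol at M06-2X/def2-TZVP.

The two sides of the reaction remain, taken level by level in that order. The calculation places the products and the reactant apart by a 16.8 kcal/mol reaction energy at B3LYP-D3(BJ)/def2-SVP in the gas phase, in electronic energy, between the separate, relaxed molecules of the two sides. Next comes a 20.5 kcal/mol reaction energy at B3LYP-D3(BJ)/6-31G(d)//B3LYP-D3(BJ)/def2-SVP in the gas phase, in electronic energy, between the separate, relaxed molecules of the two sides. The second single point on the same footing yields a 22.3 kcal/mol reaction energy at B3LYP-D3(BJ)/def2-TZVP//B3LYP-D3(BJ)/def2-SVP in the gas phase, in electronic energy, between the separate, relaxed molecules of the two sides. With the other density functional, the entry is a 19.1 kcal/mol reaction energy at M06-2X/6-31G(d)//B3LYP-D3(BJ)/def2-SVP in the gas phase, in electronic energy, between the separate, relaxed molecules of the two sides. The closing entry is a 21.2 kcal/mol reaction energy at M06-2X/def2-TZVP//B3LYP-D3(BJ)/def2-SVP in the gas phase, in electronic energy, between the separate, relaxed molecules of the two sides.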